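Which groups sit next to the metal? Read them off the step: `[CoH:1]<-1(<-[CH2:4]=[CH:2]1C[C@H](c1ccc(OCCCN2CCCCC2)cc1)O)(<-[C-]#[O+])(<-[P:3](C)(C)C)<-[C-]#[O+]>>[Co:1](<-[C-]#[O+])(<-[P:3](C)(C)C)(<-[C-]#[O+])[C@@H:2]([CH3:4])C[C@@H](O)c1ccc(cc1)OCCCN1CCCCC1`

At the start Co1 carries trimethylphosphine and two carbon monoxide ligands. Beside them Co1 holds H1 as a hydride and the alkene C2-C4 side-on. C2 carries a side chain with a secondary alcohol, and that chain ends in an aryl ether with a piperidine ring. What does this complex do? What happens here is an insertion of an alkene into a cobalt-hydrogen bond that gives the branched alkyl. C4-H1 forms, and Co1-H1 and Co1-C4 pass into an agostic contact. How do the groups stand on the metal? At the start P3 stands opposite H1 on Co1, and at the end it stands beside H1. The alkene starts turned across the bond from Co1 to H1 and must line up on the way. The energies and coordinates were obtained with OrbMol v2 (a neural network potential); OrbMol v2 approximates ωB97M-V/def2-TZVPD, and a small network taught at that level on similar steps corrected energies and geometries alike. The complex was treated as a singlet at all three points.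

The forecaster was given the drawing, the kind of step, the method and a note on the starting form, and no number. The forecaster reasoned that back-donation held the alkene in the plane of the two carbonyls, and it judged that giving up that hold would supply a substantial part of the barrier. It expected the strongly donating phosphine to make H1 fairly hydridic and to help the migration, while the carbonyls left the metal poor enough in electrons to keep the alkene. It judged that the substituent on C2 would add some crowding as C2 stayed on the metal, and it treated the distant aryl and piperidine groups as spectators. It expected a rather early saddle point, reasoning that hydrogen moves easily. It reasoned that an agostic contact from the new methyl group, or perhaps from the hydroxyl oxygen, would win back much of what the alkyl lost, and it settled on a mildly uphill step.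

What did the calculation find? Counting starts at the first minimum, in gas-phase electronic energy. The step meets an 11.4 kcal/mol barrier. One initial conformer underlies the barrier. The forecast of 13.0 kcal/mol for the barrier ended up 1.6 kcal/mol too high. The second minimum sits 4.1 kcal/mol above the first, and you read 7.3 kcal/mol for the reverse step. On end minus start the forecaster gave 4.0 kcal/mol, which is 0.1 kcal/mol too low.

Now take the new bond. C4-H1 is 1.63 Å in the transition state and 1.17 Å at the end. For C4-H1 in the transition structure the guess was 1.72 Å, 0.09 Å too long. And the bond that gives up H1? Co1-H1 moves from 1.46 Å through 1.50 Å at the transition state to 1.73 Å. On Co1-H1 in the transition state the forecaster offered 1.55 Å, which is 0.05 Å too long. What happens to the metal's hold on C4? At the saddle point Co1-C4 measures 2.11 Å; it is 2.05 Å at the start and 2.19 Å at the end. What about C2? At the saddle point Co1-C2 is 2.07 Å, at the end 1.96 Å. Has the alkene bond moved yet? C2-C4 is 1.40 Å at the start, 1.40 Å at the saddle and 1.50 Å at the end. How does the shape of the saddle point read? The angle Co1-H1-C4 is 85° in the transition structure, and at the transition state the angle C2-Co1-H1 comes to 88°. What holds the product together? At the end H1 and C4 are held by Co1 in an agostic contact that is not drawn.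

What must you keep in mind when you use these figures? Electronic energies contain no zero-point energy, while a hydrogen moves in this step. Forms with the ligands rearranged were not computed. No other reactive group of the molecule was examined. Only this one step of the cycle was computed. Which carbon ends on cobalt was set by the drawing and not found by the calculation.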